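How does `O=[C:1]=[CH:9]Br` join `[O:6]=[CH:5]c1cccs1` to give `O=C1O[C@H](c2cccs2)[C@@H]1Br`, and what happens along the way?

Start with what the drawing tells you. In the ketene, C1 is the central carbon of the cumulated chain, with a doubly bonded oxygen on one side and C9 on the other. C9 carries the bromine and one hydrogen. In the aldehyde, C5 is the carbonyl carbon, doubly bonded to O6, and its other neighbour is the thiophene ring. The product holds a four-membered ring. Two bonds form, C9-C5 and C1-O6. C9-C1 drops to a single bond, and C5-O6 drops to a single bond. In the product C1 is still a carbonyl carbon with its own oxygen, and O6 is the ring oxygen. C9 keeps the bromine, and C5 keeps the thiophene ring.

Let us hear a forecaster on these structures. From them one would expect O6 to attack C1 at the start. The forecaster reasoned that C1 should carry a large positive charge between its two cumulated pi systems. It reasoned that O6 should be the most nucleophilic site of the aldehyde. The forecaster thought that C5 would become electrophilic only once O6 had begun to donate into C1, so C9-C5 should close later. The forecaster pictured one transition state with C9-C5 closing after the saddle, and that picture would make a path in two stages. It reasoned that the thiophene ring and the bromine should stabilise a zwitterion-like arrangement, so the saddle should sit in a central position. The forecaster reasoned that charge separation would meet no solvent to stabilise it, and it guessed a value for the barrier from that.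

Now for the calculation. The level is B3LYP-D3(BJ)/def2-SVP in the gas phase and the energies are given in electronic energy, unless something else is named; a barrier is counted from the complex of the two partners. The bond orders are of Wiberg's kind, in the IAO basis.

Begin with the two gaps that must close. At 2% of the stretch of the path in which the bonds change the electronic energy at B3LYP-D3(BJ)/def2-SVP in the gas phase is 11.1 kcal/mol above the complex of the two partners, with C9-C5 at 2.77 Å (bond order 0.02), C1-O6 at 2.16 Å (0.12).

Where does the transition state lie? The transition state comes at 25% of the stretch of the path in which the bonds change. C1-O6 is further along than C9-C5 at the transition state. On its position, the blind forecast that the transition state would be central does not hold: judged by how far the bond changes have come, the transition state is early.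

How high is that saddle? The calculation puts it at a 19.7 kcal/mol barrier in electronic energy above the complex of the two partners at B3LYP-D3(BJ)/def2-SVP in the gas phase. Beside it stands a 24.7 kcal/mol barrier in electronic energy above the complex of the two partners at ωB97M-V/def2-TZVP//B3LYP-D3(BJ)/def2-SVP in the gas phase. The blind forecast of 22.0 kcal/mol for the barrier in electronic energy above the complex of the two partners at B3LYP-D3(BJ)/def2-SVP in the gas phase lies 2.3 kcal/mol over the calculated value.

Do the bonds change together or one after the other? C1-O6 is half changed at 23% of the stretch of the path in which the bonds change. C9-C5 is half changed at 51% of that stretch. As for the sequence, the blind forecast that C1-O6 would change before C9-C5 along the path holds: along the path C9-C5 lags behind C1-O6.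

Now look at the same two contacts toward the product end of the stretch. At 98% of the stretch of the path in which the bonds change the electronic energy at B3LYP-D3(BJ)/def2-SVP in the gas phase is 3.3 kcal/mol below the complex of the two partners, with C9-C5 at 1.63 Å (bond order 0.90), C1-O6 at 1.38 Å (0.98).

Over the whole course of the reaction, the blind forecast that the path would run in two stages does not hold: the path has a single stage.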